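`CC(=O)O/[CH:7]=[CH:3]/[CH:4]=[CH2:5].C[N:2]=[O:6]>>CC(=O)O[C@H:7]1[CH:3]=[CH:4][CH2:5][O:6][N:2]1C`

`[CH2:7]=[CH:3][CH:4]=[CH2:5].C[N:2]=[O:6]>>C[N:2]1[CH2:7][CH:3]=[CH:4][CH2:5][O:6]1`

As drawn, from left to right, either reaction is a hetero-Diels-Alder reaction of a diene with a heterodienophile.

One thing differs between the two drawings: the group on C7. In the acetoxy member C7 carries an acetoxy group, attached through its ester oxygen; in the hydrogen member the same spot carries a plain hydrogen, and C7 is a methylene end. C7 is a diene terminus and takes on a new bond, so the changed group sits directly on a reacting atom.

The rest is shared. The four-carbon chain C7, C3, C4, C5 is the diene: butadiene in the hydrogen member, butadiene with the acetoxy group on one end in the acetoxy member. The partner in both is nitrosomethane, with a methyl group on N2 and a double bond from N2 to O6.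

Two bonds form, C7-N2 and C5-O6, and no bond breaks as drawn. C7-C3 and C4-C5 drop to single bonds, C3-C4 rises to a double bond, and N2-O6 drops to a single bond.

Each product is a six-membered ring of N2, C7, C3, C4, C5 and O6, with the methyl group on N2. In the acetoxy member's product the acetoxy group stands on C7, right next to N2, and C7 is a stereocentre, drawn with one configuration. In the hydrogen member's product C7 is a ring methylene.

At 1.0 kcal/mol or less a gap counts as too close to call; the barriers are told at B3LYP-D3(BJ)/def2-SVP, in the gas phase, all of them; both kinds of energy are asked on one set of geometries, optimised at B3LYP-D3(BJ)/def2-SVP, with the harmonic frequencies from there; a barrier means, for both members, the height above the separated molecules; to get the zero-point-corrected energy, the harmonic vibrations' zero-point energy is added to the electronic energy. In electronic energy one finds a barrier of 2.9 kcal/mol for the acetoxy member and of 4.5 kcal/mol for the hydrogen member; between the two lies a gap of 1.6 kcal/mol, the acetoxy member being the lower. The acetoxy member's barrier stands at 5.3 kcal/mol and the hydrogen member's at 7.2 kcal/mol in the zero-point-corrected energy; the gap is 1.9 kcal/mol, and the lower barrier is the acetoxy member's. With the change of the kind of energy the acetoxy member's barrier moves by +2.4 kcal/mol and the hydrogen member's by +2.7 kcal/mol; the gap between the two, counted as the hydrogen member's barrier less the acetoxy member's, changes from +1.6 kcal/mol to +1.9 kcal/mol, by 0.3 kcal/mol. Among 509 counted pairs that 516 reactions of the class form, the median size of a barrier's move is 2.1 kcal/mol, that of a gap's move 0.2 kcal/mol; 0.4 kcal/mol or less holds for eight of ten gaps; counted over the 357 pairs whose gap is called in electronic energy: the same order in the zero-point-corrected energy in 344, the other order in none, too close to call in 13; this pair is one of those counted. For a further pair of this class, the gap in the zero-point-corrected energy is estimated as the gap in electronic energy, plus or minus 0.4 kcal/mol in eight cases of ten; a barrier by itself moves by 2.1 kcal/mol in the median, at least twice as far as a gap (0.2 kcal/mol); these numbers are on the change of the kind of energy alone, not on how true the harmonic treatment is. With 0.3 kcal/mol, the move of this pair's gap lies within the 0.4 kcal/mol that eight of ten keep; the acetoxy member has the lower barrier in electronic energy and in the zero-point-corrected energy alike: the order holds.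

How often such an estimate holds was counted on some computed cases of the class; for further cases it may hold less often.

With the geometries unchanged, a better level, ωB97M-V/def2-TZVP, gives electronic barriers of 11.8 kcal/mol for the acetoxy member and 13.8 kcal/mol for the hydrogen member.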